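`C/[N:1]=[N+:6](\C)[N-:2]c1ccccc1.Br[C:8]#[CH:4]>>C[N:1]1[N:6](C)[N:2](c2ccccc2)[CH:4]=[C:8]1Br`

`C/[N:1]=[N+:6](\C)[N-:2]c1ccccc1.Cl[C:8]#[CH:4]>>C[N:1]1[N:6](C)[N:2](c2ccccc2)[CH:4]=[C:8]1Cl`

The two reactions shown share their class: either one, taken from left to right as drawn, is a 1,3-dipolar cycloaddition of an azimine to an alkyne.

One atom separates the two reactions: the bromo member has a bromine atom on C8, and the chloro member has a chlorine atom in that place. On the left-hand side of each stand two molecules. One is the azimine, a chain of three nitrogens with N6 in the middle, N1 and N2 at the ends, a methyl group on N1, a methyl group on N6 and a phenyl ring on N2. N6 carries the formal plus charge and N2 the formal minus charge. The other molecule is the alkyne, with C8 triply bonded to C4 and a hydrogen on C4. On the right-hand side of each stands one molecule, a five-membered ring of N1, N6, N2, C4 and C8 with no formal charges. The ring holds two new bonds: N1-C8 forms and N2-C4 forms. N1-N6, double on the left-hand side, drops to a single bond. C8-C4, triple on the left-hand side, is double on the right-hand side. No pair of bonded atoms comes apart. The bromine or chlorine atom stays bonded to C8, so it sits directly on an atom whose bonds change, on both sides of the arrow.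

Neither kind of energy has structures of its own: structures and harmonic frequencies are those of B3LYP-D3(BJ)/def2-SVP; reaction energies are ranked with their signs, the more negative being the lower, and not ranked at 1.0 kcal/mol or less apart; the reaction energies compared come from the single level B3LYP-D3(BJ)/def2-SVP, for the gas phase; a reaction energy is, for both members, the difference between the separate, relaxed molecules of the two sides, left-hand side subtracted from right-hand side; each free energy is that of ideal gases at 1 atm and 298.15 K; a product that is one molecule has less free motion than the two reactants had, and only the free energy counts that loss of entropy.

Taken in electronic energy, the reaction energy is -71.4 kcal/mol in the bromo member's case and -61.5 kcal/mol in the chloro member's: a difference of 9.9 kcal/mol, and the bromo member lies lower.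

In free energy the reaction energy of the bromo member is -55.9 kcal/mol and that of the chloro member -46.2 kcal/mol; the difference comes to 9.7 kcal/mol, and the lower value belongs to the bromo member.

The difference, the chloro member's reaction energy less the bromo member's, is what a formal exchange would cost or give: the chloro member's reaction forwards together with the bromo member's backwards.

The shifts from electronic energy to free energy are +15.5 kcal/mol (the bromo member) and +15.3 kcal/mol (the chloro member); the difference was +9.9 kcal/mol and becomes +9.7 kcal/mol: a change of 0.2 kcal/mol.

From 377 reactions of this class 570 pairs were formed and counted: signs aside, the median is 17.1 kcal/mol for a reaction energy's shift and 0.7 kcal/mol for a difference's change, and 1.3 kcal/mol bounds the change in eight pairs out of ten; 447 pairs can be ranked in electronic energy, and in free energy the ranking is unchanged in 418, reversed in 1 and lost, as too close, in 28; this pair is part of that count.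

For a pair of the class that was not counted, the difference in electronic energy serves as the estimate in free energy, to within 1.3 kcal/mol eight times out of ten; in 418 of the 447 ranked pairs the lower member stays the same; single reaction energies are shifted at least twice as much, 17.1 kcal/mol against 0.7 kcal/mol in the median; whether the harmonic treatment is right in itself, these counts do not say.

This pair: a change of 0.2 kcal/mol in the difference, within the 1.3 kcal/mol that covers eight pairs in ten; in electronic energy as in free energy, the lower reaction energy belongs to the bromo member.

How often such an estimate holds was counted on some computed cases of the class; for further cases it may hold less often.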